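What happens in this step, and how high is its barrier?

Let us read what the drawing puts on and next to the reacting atoms, beginning with the reaction itself: `C=[C:6](/[C:1](C)=[CH:9]\C)[N:7](C)N>>C=[C:6]1[C-:1](C)[C@@H:9](C)[N@@+:7]1(C)N`. The class of this step gathers steps that start from one molecule, drawn from a public data set and recomputed at one level, in each of which, as here, a carbon-nitrogen bond forms and a carbon-carbon double bond becomes a single bond. Of a structure only the changing bonds, and which of them have an atom in common, decide on membership; 10 non-hydrogen atoms is the largest member's size.

The reactant holds two carbon-carbon double bonds: C1-C9, and the bond from C6 to its methylene end. A single bond joins C6 to C1. C9 bears one hydrogen and a methyl group, and C1 bears a methyl group of its own. C6 carries N7. That nitrogen is neutral and has three single bonds: one to C6, one to a methyl group and one to an amino group, whose nitrogen bears two hydrogens. No formal charge stands anywhere in the reactant.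

Along the chain, C6 and C1 lie between N7 and C9, so a bond between those two ends closes a ring. In this step N7-C9 forms and C1-C9 drops to a single bond. Of the two carbons of that double bond, C9 is the one that bonds to N7, and C1 is the one joined to C6.

The product holds a new four-membered ring of three carbons and one nitrogen. N7 now has four single bonds and a formal positive charge, and C1 bears a formal negative charge. C9 and N7 are both drawn as stereocentres.

In this class one molecule passes through the saddle point; level, geometries and harmonic frequencies: B3LYP-D3(BJ)/def2-SVP; an ideal gas, 298.15 K, 1 atm; barriers count from the minimum at the reactant end of the path. Zero-point energy, thermal enthalpy and entropy all change on the way up; the first two changes, and minus the temperature times the third, make the electronic barrier a free energy of activation. In electronic energy the barrier is 60.9 kcal/mol, in free energy 61.0 kcal/mol: this step's correction comes to +0.1 kcal/mol. Among 77 steps of this class the correction runs from -2.6 kcal/mol to 0.0 kcal/mol in four cases of five, with -1.3 kcal/mol as its median; the step told here lies over that range. On a further step of the class take 1.3 kcal/mol off the electronic barrier and keep a margin of 1.3 kcal/mol: that held in at least four of five counted steps. Checked on this step itself: 59.6 kcal/mol from the rule, 61.0 kcal/mol from the calculation, a distance of 1.4 kcal/mol, outside the margin.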